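`O=[c:1]1[o:4][c:5](-c2ccc(-c3ccoc3)s2)[n:9][s:8]1`

Note for later, starting from the drawing. C5 carries the one carbon substituent on the heterocycle: a thiophene ring, joined through the thiophene carbon next to its sulfur. That thiophene holds a furan ring on its other carbon next to sulfur, and the furan is joined through a carbon one atom removed from its oxygen. C1, the other carbon of the heterocycle, carries an exocyclic carbonyl oxygen, unlabelled, and has O4 and S8 as its ring neighbours. O4 links C1 to C5. N9 links C5 to S8, and neither N9 nor S8 bears anything outside the ring.

The whole step with its labels: `O=[c:1]1[o:4][c:5](-c2ccc(-c3ccoc3)s2)[n:9][s:8]1>>O=[C:1]=[O:4].c1cc(-c2ccc([C:5]#[N+:9][S-:8])s2)co1`.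

As drawn, from left to right, this step is a loss of carbon dioxide from a 1,3,4-oxathiazol-2-one to a nitrile sulfide.

The reactant is a single neutral molecule of three linked rings, and the heterocycle at its end is five-membered, with carbon, oxygen, carbon, nitrogen and sulfur around it. Two products come out of it: carbon dioxide and the nitrile sulfide. Two bonds of the heterocycle break, C5-O4 and S8-C1, and no new bond is drawn between atoms that were apart. Cutting these two opens the ring in two places and takes away C1 and O4, with the carbonyl oxygen still on C1. That fragment is the carbon dioxide. C1-O4 rises to a double bond, so C1 ends with two double bonds to oxygen.

The remainder keeps C5, N9 and S8 as an open chain. C5 starts with bonds to O4, N9 and the thiophene carbon, and ends with bonds to N9 and the thiophene carbon alone. C5-N9 is the triple bond of the nitrile sulfide. S8 keeps its single bond to N9 and is the terminal atom of the chain. Formal charges appear on this product alone: plus on N9, minus on S8. The thiophene and furan rings carry no labels, and no bond in them changes as drawn. They stay on C5 from reactant to nitrile sulfide. The two breaking bonds are the ones to track along the path.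

Counted from the minimum at the reactant end of the path, the energies are electronic, at B3LYP-D3(BJ)/def2-SVP in the gas phase; how far a bond has come is measured by the share made of its change in Wiberg bond order from end to end of the path. 33.8 kcal/mol is the barrier, +7.8 kcal/mol the reaction energy. The saddle point in numbers: C5-O4 2.04 Å (bond order 0.27) and S8-C1 2.19 Å (bond order 0.53). There the two breaking bonds have come 61% of their way on the mean; in its class, 237 steps computed alike, the median is 62% and eight of ten lie between 61% and 63%: this step lies at the lower edge of that span, within a point of its end. Up to a reaction energy of +8.3 kcal/mol, their median, these steps make up the less uphill half, with saddle points at a median of 62%; the other half at 62%: within a point of each other: in this class the two halves do not part; this step is of the less uphill half. Three classes computed alike, in the order of their median reaction energies, each with that median and with the median of how far the bonds have come at its saddle points: 207 steps of the kind a 1,3-dipolar cycloaddition of a nitrile ylide to an alkyne: -86.8 kcal/mol, 19%; 44 steps of the kind an uncatalysed four-centre hydrosilylation of carbon dioxide: -12.1 kcal/mol, 49%; this step's own class, 237 steps: +8.3 kcal/mol, 62%. Of every 100 steps of this step's class 100 have the bond in C5-O4's place further along at the saddle point, 0 the one in S8-C1's place, and in 0 the two are level or no call can be made; in this step C5-O4 is the further along. In this step's class the bonds have come within one point of the class's median in eight of ten or more of the steps: so much to allow for on a next step of the class. With the geometries unchanged, a better level, ωB97M-V/def2-TZVP, gives this step a barrier of 41.9 kcal/mol and a reaction energy of +17.8 kcal/mol. At ωB97M-V/def2-TZVP the median reaction energy for this step's class would be about +17 kcal/mol in place of +8.3 kcal/mol.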